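`C[C:2](C)=[NH:4].C/[CH:8]=[C:6](/C)N`

Two methyl groups sit on C2 of the imine `C[C:2](C)=[NH:4]`, and one hydrogen sits on its N4. In the enamine `C/[CH:8]=[C:6](/C)N`, C6 bears a methyl group and an amino group, and the neighbouring C8 bears a methyl group and a hydrogen; the two methyl groups are drawn on opposite sides of the double bond. The reaction as drawn is `C[C:2](C)=[NH:4].C/[CH:8]=[C:6](/C)N>>C[C:2]1(C)[NH:4][C@@:6](C)(N)[C@H:8]1C`. The bonds that change in this step: a carbon-carbon bond forms, a carbon-nitrogen bond forms, a carbon-carbon double bond becomes a single bond and a carbon-nitrogen double bond becomes a single bond; the members of its class, steps that start from two molecules, drawn from a public data set and recomputed here, share this pattern. Of a structure only the changing bonds, and which of them have an atom in common, decide on membership; 10 non-hydrogen atoms is the largest member's size. The imine enters the step through its double bond between C2 and N4, and the enamine through its double bond between C6 and C8. C8-C2 forms as a new bond between two carbon atoms. C6-N4 forms as a new bond between the amino-bearing carbon and the imine nitrogen. C6-C8 drops to a single bond, and C2-N4 drops to a single bond. At the saddle point the reacting atoms form a ring of four atoms. The product `C[C@H:8]1[C:2](C)(C)[NH:4][C@@:6]1(C)N` is an azetidine, with a four-membered ring in which N4 is the one nitrogen atom. C6 now bears two nitrogen atoms, N4 and the amino nitrogen, along with its methyl group. C6 and C8 are stereocentres in the drawn product. The geometries come from B3LYP-D3(BJ)/def2-SVP; the barriers, electronic energies in the gas phase, count from the separated molecules. From B3LYP/def2-SVP to B3LYP-D3(BJ)/def2-SVP this step's barrier goes from 57.6 kcal/mol to 48.3 kcal/mol: by -9.3 kcal/mol. Over 85 steps of the class, computed alike, that change has a median of -7.2 kcal/mol; its middle eight tenths run from -8.4 kcal/mol to -5.9 kcal/mol: this step lies under the lower end of that span. Take the barrier at B3LYP/def2-SVP of a next step computed alike and add the median of its class; the barrier at B3LYP-D3(BJ)/def2-SVP should lie within 1.3 kcal/mol of that: of the steps counted, eight of ten or more bear that out. Taken as it is, this step's barrier at B3LYP/def2-SVP misses the one at B3LYP-D3(BJ)/def2-SVP by 9.3 kcal/mol; with the median added the sum reads 50.4 kcal/mol and misses by 2.1 kcal/mol: outside the allowance. This step is one of the 85 steps counted.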